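`c1ccc(-[n:8]2[n:4][n:1][c:6](-c3cccnc3)[n:2]2)cc1`

A: Read the tetrazole ring as drawn: a phenyl group sits on N8, a pyridyl group sits on C6, and N2 lies between those two atoms, while N4 and N1 complete the five-membered ring.

B: And the step itself?

A: Here it is: `c1ccc(-[n:8]2[n:4][n:1][c:6](-c3cccnc3)[n:2]2)cc1>>c1ccc([N-:8][N+:2]#[C:6]c2cccnc2)cc1.[N:4]#[N:1]`. The step drawn here, read from left to right, is a loss of dinitrogen from a 2,5-disubstituted tetrazole to a nitrile imine.

B: Which bonds have to go?

A: Two, as drawn: C6-N1 breaks and N8-N4 breaks. N4 and N1 leave the ring as dinitrogen, and the phenyl group stays on N8 with the pyridyl group on C6, the two atoms joined through N2.

B: What would someone who saw only these structures foresee for the energy?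

A: The forecaster reasoned that the far end of the path would be a high-energy dipole plus dinitrogen. It argued that the electronic energy would climb along the path and that the barrier should sit above the reaction energy. It thought the phenyl and pyridyl groups would spread the charges building on N8 and C6, but it concluded that they could not make the step easy.

B: And between the two breaking bonds?

A: The forecaster judged that N8-N4 would be the weaker bond and would stretch ahead of C6-N1. It expected N4-N1 to begin tightening toward a triple bond once N8-N4 stretched.

B: Position and shape of the path?

A: The forecaster expected a late transition state because the step would climb in electronic energy. It pictured both bonds lengthening through the same region of the path with no intermediate shelf, and it concluded that the step would run in one stage.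

B: Then on to the calculation. What are its terms?

A: Barriers are counted from the minimum at the reactant end of the path; unless something else is named they are given in electronic energy, in the gas phase, at B3LYP-D3(BJ)/def2-SVP. Charges are IAO charges and bond orders are Wiberg bond orders in the IAO basis.

B: Where on the path does the transition state lie?

A: The transition state comes at 60% of the stretch of the path in which the bonds change.

B: How do C6-N1 and N8-N4 stand at that saddle point?

A: At 60% of the stretch of the path in which the bonds change the electronic energy at B3LYP-D3(BJ)/def2-SVP in the gas phase is 38.7 kcal/mol above the minimum at the reactant end of the path, with C6-N1 at 1.79 Å (bond order 0.52), N8-N4 at 2.23 Å (0.28).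

B: And the height of that saddle point?

A: The climb comes to a barrier of 38.7 kcal/mol in electronic energy above the minimum at the reactant end of the path at B3LYP-D3(BJ)/def2-SVP in the gas phase. Beside it stands a barrier of 47.9 kcal/mol in electronic energy above the minimum at the reactant end of the path at ωB97M-V/def2-TZVP//B3LYP-D3(BJ)/def2-SVP in the gas phase. On the height, the blind forecast of 37.0 kcal/mol for the barrier in electronic energy above the minimum at the reactant end of the path at B3LYP-D3(BJ)/def2-SVP in the gas phase came out 1.7 kcal/mol too low, which counts as a hit.

B: How far have the bond changes come there?

A: The blind forecast that the transition state would be late holds: judged by how far the bond changes have come, the transition state is late.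

B: Do the two ring bonds change together or one after the other?

A: N8-N4 is half changed at 28% of the stretch of the path in which the bonds change, and C6-N1 is half changed at 55% of that stretch. Concerning the sequence, the blind forecast that N8-N4 would change before C6-N1 along the path holds: along the path C6-N1 lags behind N8-N4. The forecast that the path would run in one stage holds: along the path the bonds change in one stage.

B: What do C6-N1 and N8-N4 show toward the close of the stretch?

A: At 99% of the stretch of the path in which the bonds change the electronic energy at B3LYP-D3(BJ)/def2-SVP in the gas phase is 26.6 kcal/mol above the minimum at the reactant end of the path, with C6-N1 at 2.42 Å (bond order 0.07), N8-N4 at 2.54 Å (0.07). At 99% of that stretch the path is not yet at its end: the energy there lies 7.9 kcal/mol above the minimum at the product end of the path. The calculation gives an 18.7 kcal/mol reaction energy in electronic energy between the minima at the two ends of the path at B3LYP-D3(BJ)/def2-SVP in the gas phase.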